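The forecaster pictured a shift of the methylamino nitrogen from one end of a three-atom unit to the other. The starting structure `C[NH:7][N:4](N)[N:8]=[C:6]=O` carries N7 on the central nitrogen N4, which also bears an amino group and the isocyanate nitrogen N8. N8 is joined to the carbon C6, and C6 bears the oxygen. In the product `C[NH:7][C:6](=O)/[N:8]=[N:4]/N` the nitrogen N7 sits on C6. Two bonds change place as drawn: N7-C6 forms and N4-N7 breaks. In the drawn structures N8-C6 drops to a single bond and N4-N8 rises to a double bond. The reacting atoms N7, N4, N8 and C6 close a ring of four atoms at the transition state.

The forecaster reasoned that the lone pair of N7 would push into the isocyanate carbon, much as an amine adds to an isocyanate. It reasoned that the carbon should be a good electrophile and that the secondary amine nitrogen should be a good nucleophile. The forecaster thought that the nitrogen-nitrogen single bond would be weak and that this would help the breaking side. Against these points the forecaster held that a ring of four atoms would force poor overlap. Weighing the two sides, the forecaster expected a barrier below that of a generic thermal shift of a carbon group over the same span.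

On the geometry, the forecaster argued that the breaking bond would have to be stretched a good deal for the nitrogen to reach the carbon. It guessed the same distance for the forming and for the breaking bond. With both bonds set equal, the forecaster judged that the two bonding changes would be balanced, and it expected a central transition state.

Geometry comes ahead of energy. The calculation gives N4-N7 a starting value: N4-N7 at 1.42 Å at the reactant end of the path. At the saddle point the calculation gives 1.66 Å for N7-C6 and 1.65 Å for N4-N7 at the transition state. The end of the path shows N7-C6 at 1.36 Å at the product end of the path.

How far each bond has gone is a matter of bond orders, and by bond order is meant the Wiberg bond order in the IAO basis, by charge the IAO charge, at B3LYP-D3(BJ)/def2-SVP. The calculation gives an N7-C6 bond order of 0.63 at the transition state and an N4-N7 bond order of 0.75. In terms of progress, N7-C6 has made 51% of its change in bond order, while N4-N7 has made 25% of its change in bond order. As for the sequence, N7-C6 is further along than N4-N7 at the transition state. By bond order the two changes are thus less balanced than the forecaster guessed, although the two distances are nearly equal. For the pair, on average the two forming and breaking bonds stand at 38% of their change in bond order at the transition state. The two bonds of the frame show an N8-C6 bond order of 1.50 and an N4-N8 bond order of 1.00. The charges of the two atoms that join are, by the calculation, N7 with a charge of -0.31 e at the reactant end of the path and C6 with a charge of 0.50 e. At the saddle point the calculation gives N7 with a charge of -0.19 e at the transition state and C6 with a charge of 0.44 e.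

The question of height remains. For the energies, the level is M06-2X/def2-TZVP//B3LYP-D3(BJ)/def2-SVP in the gas phase and the energies are given in electronic energy, unless something else is named; a barrier is counted from the minimum at the reactant end of the path. The calculation gives a 17.6 kcal/mol barrier in electronic energy above the minimum at the reactant end of the path at M06-2X/def2-TZVP//B3LYP-D3(BJ)/def2-SVP in the gas phase. For the whole step the calculation gives a reaction energy of -40.3 kcal/mol in electronic energy between the minima at the two ends of the path at M06-2X/def2-TZVP//B3LYP-D3(BJ)/def2-SVP in the gas phase.

The verdicts go item by item. On the height: the blind forecast of 26.0 kcal/mol for the barrier in electronic energy above the minimum at the reactant end of the path at M06-2X/def2-TZVP//B3LYP-D3(BJ)/def2-SVP in the gas phase came out 8.4 kcal/mol too high. On the forming bond: the blind forecast of 1.90 Å for N7-C6 at the transition state came out 0.24 Å too long. On the breaking bond: the forecast of 1.90 Å for N4-N7 came out 0.25 Å too long. On the place of the saddle point along the path: the blind forecast that the transition state would be central does not hold: the transition state is early.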